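`CCO/[CH:2]=[CH:9]/[CH2:3][O:6][C:5](C)=[CH2:7]`

Let us begin with the bonds. C7-C2 forms, and O6-C3 breaks. Around them the drawn structures shift as well: C5-O6 rises to a double bond, C3-C9 rises to a double bond, C7-C5 drops to a single bond, and C9-C2 drops to a single bond. We write the whole step on the board as `CCO/[CH:2]=[CH:9]/[CH2:3][O:6][C:5](C)=[CH2:7]>>CCO[C@H:2]([CH2:7][C:5](C)=[O:6])[CH:9]=[CH2:3]`. The reactant `[CH2:7]=[C:5](C)[O:6][CH2:3]/[CH:9]=[CH:2]/OCC` carries an ethoxy group on C2 and a methyl group on C5. The product `[CH2:3]=[CH:9][C@@H:2]([CH2:7][C:5](C)=[O:6])OCC` is a ketone, with C2 now a stereocentre that holds the ethoxy group, the new link to C7 and a vinyl group.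

At the saddle point the reacting atoms C2, C9, C3, O6, C5 and C7 form a ring of six atoms, and its shape is a boat. The saddle point and the minima on both sides are optimised at B3LYP-D3(BJ)/def2-SVP in the gas phase, and every other level we look at is a single point on those geometries.

What do we want to know? How high is the barrier of this step, and by how much does the number differ when we hand the same structures to another level?

A convention comes before any energy: unless something else is named, an energy here is an electronic energy at B3LYP-D3(BJ)/def2-SVP in the gas phase, and a barrier is counted from the reactant at its lowest located minimum.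

We take the shifts in the order in which the levels' names line up on the board. As the opening entry, going from B3LYP-D3(BJ)/def2-SVP to B3LYP/6-31G(d)//B3LYP-D3(BJ)/def2-SVP, in electronic energy in the gas phase, raises the barrier, counted from the reactant at its lowest located minimum, by 3.9 kcal/mol. For the neighbouring entry, going from B3LYP-D3(BJ)/def2-SVP to B3LYP/def2-SVP//B3LYP-D3(BJ)/def2-SVP, in electronic energy in the gas phase, raises the barrier, counted from the reactant at its lowest located minimum, by 5.1 kcal/mol. Next on the board, going from B3LYP-D3(BJ)/def2-SVP to M06-2X/6-31G(d)//B3LYP-D3(BJ)/def2-SVP, in electronic energy in the gas phase, raises the barrier, counted from the reactant at its lowest located minimum, by 8.1 kcal/mol. Then come the two remaining entries: going from B3LYP-D3(BJ)/def2-SVP to ωB97X-D/def2-SVP//B3LYP-D3(BJ)/def2-SVP, in electronic energy in the gas phase, raises the barrier, counted from the reactant at its lowest located minimum, by 7.2 kcal/mol, and going from B3LYP-D3(BJ)/def2-SVP to ωB97X-D/def2-TZVP//B3LYP-D3(BJ)/def2-SVP, in electronic energy in the gas phase, raises the barrier, counted from the reactant at its lowest located minimum, by 6.1 kcal/mol.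

Now we write the barriers themselves under the reaction arrow: with the saddle point and the minima on both sides kept as optimised at B3LYP-D3(BJ)/def2-SVP, the barrier in electronic energy above the reactant at its lowest located minimum in the gas phase comes to 29.5 kcal/mol at B3LYP-D3(BJ)/def2-SVP, 33.4 kcal/mol at B3LYP/6-31G(d), 34.6 kcal/mol at B3LYP/def2-SVP, 37.6 kcal/mol at M06-2X/6-31G(d), 36.7 kcal/mol at ωB97X-D/def2-SVP and 35.6 kcal/mol at ωB97X-D/def2-TZVP.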